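The cyclobutyl member: `CC(C)/[CH:7]=[S+:3]/[O-:2].C1CC([CH:9]=[CH2:4])C1>>CC(C)[C@H:7]1[S:3][O:2][CH2:4][C@@H:9]1C1CCC1`. The 4-bromophenyl member: `CC(C)/[CH:7]=[S+:3]/[O-:2].Brc1ccc([CH:9]=[CH2:4])cc1>>CC(C)[C@@H:7]1[S:3][O:2][CH2:4][C@H:9]1c1ccc(Br)cc1`.

One class holds both reactions shown: taken from left to right as drawn, either one is a 1,3-dipolar cycloaddition of a sulfine (a thiocarbonyl oxide) to an alkene.

Same in both reactions: the left-hand side holds the sulfine, its C7 carrying an isopropyl group and one hydrogen, S3 drawn with a positive charge and O2 with a negative one, and an alkene whose C9 is double-bonded to the terminal methylene carbon C4. The right-hand side of each is one neutral molecule, a five-membered ring that runs C7, S3, O2, C4, C9 and back to C7. Two bonds form, C7-C9 and O2-C4, the same pair in the cyclobutyl member and the 4-bromophenyl member. C7-S3 drops to a single bond, and so does C9-C4. No atom leaves, and no link between labelled atoms is lost outright. Both formal charges are gone on the right-hand side.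

The one changed group is the substituent on C9: a cyclobutyl ring in the cyclobutyl member, a 4-bromophenyl ring in the 4-bromophenyl member. On the left-hand side it sits on an alkene carbon, C9, one of the atoms whose bonds change. On the right-hand side it sits on that same C9, now a ring carbon bonded to C7 and C4. The bromine of the 4-bromophenyl member stands further off, opposite the ring carbon attached to C9.

Neither the level nor the medium changes: each number is a reaction energy at B3LYP-D3(BJ)/def2-SVP in the gas phase; for both members the reaction energy is taken between the separate, relaxed molecules of the two sides, right-hand side less left-hand side; a difference of 1.0 kcal/mol or less is too close to call; above that, the lower reaction energy is the more negative or less positive one; the four numbers rest on the structures optimised at B3LYP-D3(BJ)/def2-SVP, on which the harmonic frequencies are computed at the same level; each free energy is that of ideal gases at 1 atm and 298.15 K; two molecules end as one in both reactions: translation and rotation are given up for vibration, a loss of entropy that the free energy counts and the electronic energy does not.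

The cyclobutyl member has a reaction energy of -45.0 kcal/mol in electronic energy, the 4-bromophenyl member one of -42.2 kcal/mol: the cyclobutyl member is lower in reaction energy by 2.8 kcal/mol.

The reaction energies in free energy are -26.3 kcal/mol (the cyclobutyl member) and -23.5 kcal/mol (the 4-bromophenyl member): a difference of 2.8 kcal/mol, and the cyclobutyl member lies lower.

Run the 4-bromophenyl member's reaction forwards and the cyclobutyl member's backwards, on paper: the energy of that exchange is the 4-bromophenyl member's reaction energy less the cyclobutyl member's.

As the kind of energy changes, the cyclobutyl member's reaction energy shifts by +18.7 kcal/mol, the 4-bromophenyl member's by +18.7 kcal/mol: the difference stays at +2.8 kcal/mol, the same to the tenth.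

The count for this class covers 480 pairs built from 376 reactions: a reaction energy shifts by 18.6 kcal/mol in the median, a difference by 0.5 kcal/mol (sizes only); eight in ten differences change by 1.0 kcal/mol at most; ranking is possible in electronic energy for 374 pairs: in free energy the ranking comes out the same in 337, opposite in none, too close to call in 37; this pair was itself counted.

On a further pair from this class, carry the difference in electronic energy over unchanged; eight times out of ten the difference in free energy lies within 1.0 kcal/mol of that; the ranking is kept in 337 of 374 ranked pairs; one reaction energy alone shifts by 18.6 kcal/mol in the median, at least double the 0.5 kcal/mol of a difference; what is measured is the change of the kind of energy, not the error of the harmonic treatment.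

In this pair the difference is the same to the tenth at both settings, within the rule's 1.0 kcal/mol; in electronic energy as in free energy, the lower reaction energy belongs to the cyclobutyl member.

How often such an estimate holds was counted on some computed cases of the class; for further cases it may hold less often.

A basis as small as def2-SVP describes oxidised sulfur poorly. On the same geometries the more reliable ωB97M-V/def2-TZVP gives electronic reaction energies of -36.3 kcal/mol for the cyclobutyl member and -33.7 kcal/mol for the 4-bromophenyl member.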